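The step under discussion is `COC(=O)[N:1]=[N+:8]=[N-:9].O=[N+]([O-])[CH:5]=[CH2:6]>>COC(=O)[N:1]1[N:8]=[N:9][C@H:5]([N+](=O)[O-])[CH2:6]1`. On the left, N1 is the azide nitrogen that carries a methoxycarbonyl group, and N9 stands at the far end of the chain of N1, N8 and N9. In the other partner, C5 bears the nitro group and C6 is a methylene end. Read across the arrow, C6 is now bonded to N1 and C5 to N9. Two bonds form, N1-C6 and N9-C5, and C6-C5 and N1-N8 each drop to a single bond. The product as drawn holds a five-membered ring, with the methoxycarbonyl group on a ring nitrogen and the nitro group on a ring carbon.

The step drawn here, read from left to right, is a 1,3-dipolar cycloaddition of an azide to an alkene.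

The saddle point and the minima on both sides were optimised at B3LYP-D3(BJ)/def2-SVP, and every other level discussed here is a single point on those geometries. Two questions are open. How high is the barrier of this step, and how far does that number differ from one level to the next? Here the level is B3LYP-D3(BJ)/def2-SVP in the gas phase, energies are told in electronic energy and a barrier is measured from the separated molecules, save where something else is named.

For the level of the geometry, the calculation yields a barrier of 11.7 kcal/mol at B3LYP-D3(BJ)/def2-SVP in the gas phase, in electronic energy, above the separated molecules. The step carries a reaction energy of -26.7 kcal/mol at B3LYP-D3(BJ)/def2-SVP in the gas phase, in electronic energy, between the separate, relaxed molecules of the two sides.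

The dispersion term is the natural thing to isolate at this point. At B3LYP-D3(BJ)/def2-SVP, in electronic energy, the D3(BJ) dispersion term lowers the barrier, counted from the separated molecules, by 5.8 kcal/mol. With that term left out, the step has a barrier of 17.5 kcal/mol at B3LYP/def2-SVP//B3LYP-D3(BJ)/def2-SVP in the gas phase, in electronic energy, above the separated molecules. Its reaction energy on that footing is a reaction energy of -21.3 kcal/mol at B3LYP/def2-SVP//B3LYP-D3(BJ)/def2-SVP in the gas phase, in electronic energy, between the separate, relaxed molecules of the two sides.

A change of basis set, still with the term left out, brings a barrier of 16.7 kcal/mol at B3LYP/6-31G(d)//B3LYP-D3(BJ)/def2-SVP in the gas phase, in electronic energy, above the separated molecules. The companion figure is a reaction energy of -22.7 kcal/mol at B3LYP/6-31G(d)//B3LYP-D3(BJ)/def2-SVP in the gas phase, in electronic energy, between the separate, relaxed molecules of the two sides. With B3LYP-D3(BJ)/def2-SVP as the reference, B3LYP/6-31G(d)//B3LYP-D3(BJ)/def2-SVP gives a barrier, counted from the separated molecules, that is 5.0 kcal/mol higher, in electronic energy in the gas phase.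

What happens when the dispersion term stays and the basis set changes? The calculation arrives at a barrier of 15.8 kcal/mol at B3LYP-D3(BJ)/def2-TZVP//B3LYP-D3(BJ)/def2-SVP in the gas phase, in electronic energy, above the separated molecules. Beside it stands a reaction energy of -20.2 kcal/mol at B3LYP-D3(BJ)/def2-TZVP//B3LYP-D3(BJ)/def2-SVP in the gas phase, in electronic energy, between the separate, relaxed molecules of the two sides. With B3LYP-D3(BJ)/def2-SVP as the reference, B3LYP-D3(BJ)/def2-TZVP//B3LYP-D3(BJ)/def2-SVP gives a barrier, counted from the separated molecules, that is 4.1 kcal/mol higher, in electronic energy in the gas phase.

The series closes with a different functional on the basis set of the geometry, which assigns a barrier of 15.6 kcal/mol at ωB97X-D/def2-SVP//B3LYP-D3(BJ)/def2-SVP in the gas phase, in electronic energy, above the separated molecules. For the two sides of the step, the figure is a reaction energy of -32.6 kcal/mol at ωB97X-D/def2-SVP//B3LYP-D3(BJ)/def2-SVP in the gas phase, in electronic energy, between the separate, relaxed molecules of the two sides. With B3LYP-D3(BJ)/def2-SVP as the reference, ωB97X-D/def2-SVP//B3LYP-D3(BJ)/def2-SVP gives a barrier, counted from the separated molecules, that is 3.9 kcal/mol higher, in electronic energy in the gas phase.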